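Look at what sits around the reacting atoms in `O=C(C(F)(F)F)[C:5]#[N+:1][S-:6].CS(=O)(=O)/[N:2]=[CH:4]/C>>CS(=O)(=O)[N:2]1[S:6][N:1]=[C:5](C(=O)C(F)(F)F)[C@@H:4]1C`. On the left, C5 carries a carbonyl group, and that carbonyl carbon bears a trifluoromethyl group. C5 is joined to N1 by a triple bond, and N1 is joined to S6; N1 has the formal positive charge and S6 the formal negative one. In the other partner, N2 carries a methylsulfonyl group, and C4 carries a methyl group and one hydrogen, with a double bond between N2 and C4. On the right, two bonds form, C5-C4 and S6-N2. C4-N2 drops to a single bond, and C5-N1 drops to a double bond. The ring in the product has five atoms: two nitrogens, one sulfur and two carbons. The methyl group and the hydrogen stay on C4, the carbonyl group stays on C5, and the methylsulfonyl group stays on N2.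

The step drawn here, read from left to right, is a 1,3-dipolar cycloaddition of a nitrile sulfide to an imine. This way round is one of two ways in which these two partners could add; calculation alone does not settle which way such partners take in an experiment.

Two things are open. How high is the barrier to this step? And how far does that figure move from one kind of energy to the next?

Before any figure, a convention: unless something else is named, an energy here is an electronic energy at ωB97M-V/def2-TZVP on geometries from B3LYP-D3(BJ)/def2-SVP in the gas phase and a barrier is counted from the separated molecules. The calculation puts the saddle point at an 8.9 kcal/mol barrier above the separated molecules, in electronic energy at ωB97M-V/def2-TZVP//B3LYP-D3(BJ)/def2-SVP in the gas phase.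

Zero-point energy is the vibrational energy that a molecule keeps even at absolute zero. Once it is counted, the computed step stands at a 9.7 kcal/mol barrier above the separated molecules, in electronic energy with zero-point energy at ωB97M-V/def2-TZVP//B3LYP-D3(BJ)/def2-SVP in the gas phase. Enthalpy is the next kind, and with it the saddle point lies at a 9.3 kcal/mol barrier above the separated molecules, in enthalpy at ωB97M-V/def2-TZVP//B3LYP-D3(BJ)/def2-SVP in the gas phase.

Free energy comes after that, and here the step shows a 23.4 kcal/mol barrier above the separated molecules, in free energy (harmonic, 1 atm) at ωB97M-V/def2-TZVP//B3LYP-D3(BJ)/def2-SVP in the gas phase. Going from electronic energy to free energy (harmonic, 1 atm) at B3LYP-D3(BJ)/def2-SVP in the gas phase raises the barrier, counted from the separated molecules, by 14.5 kcal/mol. The treatment of the low modes comes next, and the saddle point then lies at a 24.3 kcal/mol barrier above the separated molecules, in free energy (low modes after Grimme, 1 atm) at ωB97M-V/def2-TZVP//B3LYP-D3(BJ)/def2-SVP in the gas phase.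

What does the standard state do to these two free energies? The harmonic treatment now shows a 21.5 kcal/mol barrier above the separated molecules, in free energy (harmonic, 1 M) at ωB97M-V/def2-TZVP//B3LYP-D3(BJ)/def2-SVP in the gas phase. The low-mode treatment shows a 22.4 kcal/mol barrier above the separated molecules, in free energy (low modes after Grimme, 1 M) at ωB97M-V/def2-TZVP//B3LYP-D3(BJ)/def2-SVP in the gas phase.

Where does the step lead?

The path ends with a -33.5 kcal/mol reaction energy between the minima at the two ends of the path, in electronic energy at ωB97M-V/def2-TZVP//B3LYP-D3(BJ)/def2-SVP in the gas phase.

The geometry level shows a -21.0 kcal/mol reaction energy between the minima at the two ends of the path, in electronic energy at B3LYP-D3(BJ)/def2-SVP in the gas phase.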